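All four paths start from the same two molecules, the chlorodiene `Cl[C:8]([CH:2]=[CH2:5])=[CH2:1]` and the nitroalkene `C[C:9]([N+](=O)[O-])=[CH2:4]`. In each of them the reacting atoms form a ring of six at the transition state, and each of them ends in a cyclohexene that carries chlorine on the ring double bond and a carbon bearing both a methyl and a nitro group. Inside the diene the story is also shared. C5-C2 drops to a single bond, C8-C1 drops to a single bond, and C2-C8 rises to a double bond. The double bond of the nitroalkene, C9-C4, drops to a single bond.

The fork lies in which end meets which. The diene has two methylene ends: C1, next to the chlorine-bearing C8, and C5, next to C2. The nitroalkene has a methylene end, C4, and the substituted carbon C9. In the two para paths C5-C9 forms and C1-C4 forms, as in `Cl[C:8]([CH:2]=[CH2:5])=[CH2:1].C[C:9]([N+](=O)[O-])=[CH2:4]>>C[C@@:9]1([N+](=O)[O-])[CH2:5][CH:2]=[C:8](Cl)[CH2:1][CH2:4]1`, giving `C[C@@:9]1([N+](=O)[O-])[CH2:5][CH:2]=[C:8](Cl)[CH2:1][CH2:4]1`. In the two meta paths C5-C4 forms and C1-C9 forms, giving `C[C@@]1([N+](=O)[O-])CCC=C(Cl)C1` on the exo meta path and `C[C@]1([N+](=O)[O-])CCC=C(Cl)C1` on the endo meta path. These drawings are mirror images, and the hand shown is arbitrary, since each path gives both enantiomers. Each pairing comes in an exo and an endo version. What is open, then? How far has each new bond come at the saddle point? How high is each barrier? How does the product energy differ between the pairings?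

Start with the bonds; the charges are IAO charges and the bond orders are of Wiberg's kind, in the IAO basis, at B3LYP-D3(BJ)/def2-SVP. In the exo para case, C5-C9 has covered 22% of the way to its product bond order at the transition state of the exo para path, while C1-C4 has covered 44% of the way to its product bond order. As for the sequence, at the transition state of the exo para path, C1-C4 is further along than C5-C9. On the carbon that carries the nitro group the calculation finds 0.04 e on C9 at the transition state of the exo para path, and its methylene neighbour has -0.25 e on C4.

Turning to exo meta, C5-C4 has covered 41% of the way to its product bond order at the transition state of the exo meta path, and C1-C9 has covered 25% of the way to its product bond order. For endo meta, C5-C4 has covered 41% of the way to its product bond order at the transition state of the endo meta path, and C1-C9 has covered 24% of the way to its product bond order. The remaining case is endo para, where C5-C9 has covered 21% of the way to its product bond order at the transition state of the endo para path and C1-C4 has covered 45% of the way to its product bond order. Here too, C1-C4 is further along than C5-C9 at the transition state of the endo para path. On the position of the saddle points along the way, the transition state is early in all four paths.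

Now the energies, with the convention stated once: unless something else is named, an energy here is an electronic energy at ωB97M-V/def2-TZVP on geometries from B3LYP-D3(BJ)/def2-SVP in the gas phase, and a barrier is counted from the separated molecules. The exo para route has a 17.3 kcal/mol barrier in electronic energy above the separated molecules at ωB97M-V/def2-TZVP//B3LYP-D3(BJ)/def2-SVP in the gas phase on the exo para path. The next one shows a 17.9 kcal/mol barrier in electronic energy above the separated molecules at ωB97M-V/def2-TZVP//B3LYP-D3(BJ)/def2-SVP in the gas phase on the exo meta path. Then comes an 18.6 kcal/mol barrier in electronic energy above the separated molecules at ωB97M-V/def2-TZVP//B3LYP-D3(BJ)/def2-SVP in the gas phase on the endo meta path. The fourth comes to a 17.5 kcal/mol barrier in electronic energy above the separated molecules at ωB97M-V/def2-TZVP//B3LYP-D3(BJ)/def2-SVP in the gas phase on the endo para path. Across the four, the computed values span a range of 1.3 kcal/mol between the lowest and the highest value of the barrier in electronic energy above the separated molecules at ωB97M-V/def2-TZVP//B3LYP-D3(BJ)/def2-SVP in the gas phase in the series.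

How do the pairs compare? Changing the pairing alone, the barrier in electronic energy above the separated molecules at ωB97M-V/def2-TZVP//B3LYP-D3(BJ)/def2-SVP in the gas phase of the exo para path and that of the exo meta path lie 0.6 kcal/mol apart, which counts as about the same. Changing both pairing and approach, going from the exo para path to the endo meta path raises the barrier in electronic energy above the separated molecules at ωB97M-V/def2-TZVP//B3LYP-D3(BJ)/def2-SVP in the gas phase by 1.3 kcal/mol, from 17.3 kcal/mol to 18.6 kcal/mol. Set crosswise, the barrier in electronic energy above the separated molecules at ωB97M-V/def2-TZVP//B3LYP-D3(BJ)/def2-SVP in the gas phase on the endo para path, 17.5 kcal/mol, and that on the exo meta path, 17.9 kcal/mol, are about the same.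

What about the products? The optimised structures give this order: in rising order of the reaction energy in electronic energy between the separate, relaxed molecules of the two sides at ωB97M-V/def2-TZVP//B3LYP-D3(BJ)/def2-SVP in the gas phase: the endo para path, -50.7 kcal/mol, and the exo para path, -50.7 kcal/mol, and the endo meta path, -50.5 kcal/mol, and the exo meta path, -50.5 kcal/mol, about the same.

That leaves the two para routes, which make the same bonds and differ only in the exo or endo name. For these two, the barrier in electronic energy above the separated molecules at ωB97M-V/def2-TZVP//B3LYP-D3(BJ)/def2-SVP in the gas phase of the exo para path and that of the endo para path lie 0.2 kcal/mol apart, which counts as about the same. On the verdict, the exo para path and the endo para path lie too close to name a winner.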